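On seeing `c1(C(N2c3ccccc3S(=O)(C2)=O)=O)cc(C#N)c(O)c(c1)[C:6]#[CH:2].[N-:5]=[N+:7]=[N:9]C1CCCCC1>>c1(-[c:6]2[cH:2][n:5][n:7][n:9]2C2CCCCC2)c(O)c(cc(c1)C(N1CS(c2c1cccc2)(=O)=O)=O)C#N`, the forecaster thought that all the bond making should happen in one step through a single, roughly planar array. The drawing shows a cycloaddition of an azide to a terminal alkyne that gives the 1,5-triazole. The forecaster had the drawings, the changing bonds, the method and the questions, but no number.

The drawn structures fix the atoms in question. C6 is the alkyne carbon bonded to the benzene ring, and C2 is the terminal alkyne carbon that bears the hydrogen. In the azide, N9 carries the cyclohexyl group, N7 is the central nitrogen and N5 is the terminal one. The bonds C2-N5 and C6-N9 form. The benzene ring of the substrate also carries a hydroxyl group, a cyano group and an amide carbonyl, and the amide nitrogen belongs to a five-membered ring that holds the sulfonyl group.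

The forecaster reasoned that the azide would have to bend and the alkyne would have to distort before much bonding was repaid. It reasoned that the cyano group and the carbonyl should make the alkyne somewhat electron-poor, and that this should lower the barrier slightly. Against this, the cyclohexyl group pressing toward C6 should cost some energy. The forecaster argued that the partners would also lose contacts to the phenol or the sulfonyl group as they reorganised, and that this would add to the cost.

For the geometry, the forecaster reasoned that the cyclohexyl group should hold N9 back from C6. It expected the aryl group to polarise the alkyne, and it expected C2 to be the better electrophilic site for N5. The forecaster pictured the new bonds as close to each other in length, with C6-N9 kept slightly the shorter.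

OrbMol v2 (a neural network potential) provided the energies and coordinates. The potential approximates ωB97M-V/def2-TZVPD. Energies and geometries both include a correction from a small network trained on like steps at the potential's target DFT level. Here barriers are counted from the complex of both partners, in gas-phase electronic energy. For the climb to the saddle point, the calculation arrives at an activation barrier of 24.9 kcal/mol. The blind forecast of 23.0 kcal/mol for the barrier came out 1.9 kcal/mol too low. The step as a whole comes with a reaction energy of -64.9 kcal/mol from the first minimum to the last. The barrier counts from a single conformer and arrangement of the partners, and a lower one is not ruled out.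

Now the geometry. In what comes next, charges and Wiberg bond orders stem from GFN2-xTB. The saddle point shows C2-N5 with a bond order of 0.32 in the transition structure and C6-N9 with a bond order of 0.24. Within the alkyne and the azide, the same structure has C2-C6 with a bond order of 2.50, N9-N7 with a bond order of 1.46 and N7-N5 with a bond order of 2.07. The optimised product has a C2-N5 length of 1.35 Å in the path's last minimum and C6-N9 measuring 1.36 Å at the product end of the path. Beside these stands C2-N5 measuring 2.09 Å at the saddle point. The forecast of 2.15 Å for C2-N5 came out 0.06 Å too long. The companion bond shows C6-N9 measuring 2.16 Å at the saddle point. The guess of 2.10 Å for C6-N9 came out 0.06 Å too short. The expectation that C6-N9 would be the shorter of the new bonds did not hold.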